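Start with what sits at the reacting atoms in the drawing: `N[C:8](=O)[O:9]O.C=[CH2:4]>>C=[CH:4][C:8](N)=O.O[OH:9]`. A carbon-carbon bond forms, a hydrogen-oxygen bond forms, a carbon-hydrogen bond breaks and a carbon-oxygen bond breaks: this step and the other members of its class, steps that start from two molecules, taken from a public data set and computed anew, share this pattern of bonds. Of a structure only the changing bonds, and which of them have an atom in common, decide on membership; 10 non-hydrogen atoms is the largest member's size.

In `N[C:8](=O)[O:9]O`, C8 carries an amino group, a carbonyl oxygen and O9, with no hydrogen of its own. O9 stands between C8 and a hydroxy group, an oxygen-oxygen link right beside the carbonyl carbon. The partner `C=[CH2:4]` is ethene: C4 carries H4, one further hydrogen and a double bond to a methylene end, and nothing but hydrogen stands on either carbon. Four atoms do the work: C8, O9, C4 and H4. At C8, a link to oxygen gives way to a link to carbon: C8-O9 breaks and C8-C4 forms. At C4, the hydrogen leaves for oxygen: C4-H4 breaks and O9-H4 forms. At the saddle point these reacting atoms form a ring of four atoms. The products carry what is new: in `C=[CH:4][C:8](N)=O`, C4 now bears the amide carbon C8 where H4 stood, and in `O[OH:9]`, hydrogen peroxide, O9 now bears the former H4 where C8 stood.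

Geometries from B3LYP-D3(BJ)/def2-SVP; on them electronic energies in the gas phase, barriers from the separated molecules. From B3LYP-D3(BJ)/def2-SVP to ωB97M-V/def2-TZVP this step's barrier goes from 71.3 kcal/mol to 78.3 kcal/mol: by +7.0 kcal/mol. Over 72 steps of the class, computed alike, that change has a median of +6.3 kcal/mol; its middle eight tenths run from +4.5 kcal/mol to +8.4 kcal/mol: this step lies inside that span. What to allow for on a next step of this class computed alike: 2.1 kcal/mol around the barrier at B3LYP-D3(BJ)/def2-SVP with the class's median added, as in eight of ten or more of these steps. For this step the sum of 71.3 kcal/mol and the median is 77.6 kcal/mol; the barrier at ωB97M-V/def2-TZVP is 78.3 kcal/mol, 0.7 kcal/mol away, within the allowance; without the median the distance is 7.0 kcal/mol. This step belongs to the 72 steps counted.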